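`CN(C)[N:3](C)[O:1][CH3:8]`

Question: what does replacing the dimethylamino group on N3 by a cyano group do to the shift of a methyl group from oxygen to nitrogen?

Common to both reactions is the reacting core. In each reactant the methyl carbon C8 is bonded to O1, O1 is bonded to N3, and N3 carries a methyl group of its own. In each product C8 sits on N3, which now has four bonds and a formal positive charge, and O1 has a formal negative charge. Two bonds change: C8-N3 forms and C8-O1 breaks. With the O1 to N3 bond kept, the three reacting atoms make a three-membered ring at the saddle point. The dimethylamino member reads `CN(C)[N:3](C)[O:1][CH3:8]>>CN(C)[N+:3](C)([O-:1])[CH3:8]`, and the cyano member reads `C[N:3](C#N)[O:1][CH3:8]>>C[N+:3](C#N)([O-:1])[CH3:8]`.

The one change is the remaining group on N3. It stands directly on the atom that receives the new bond, and one atom away from O1. How high is the barrier in each case? How long are the two changing bonds at each saddle point, and where does each step come out in energy?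

A word on conventions: unless something else is named, an energy here is an electronic energy at B3LYP-D3/TZVP in the gas phase, and a barrier is counted from the reactant as the data set optimised it on its own. The energies are the RGD1 data set's own, at B3LYP-D3/TZVP; the set assigned each saddle point to its reaction with a trained classifier and reports no path followed from any of them at a DFT level; bond orders and charges are ours, at B3LYP-D3(BJ)/def2-SVP on the data set's geometries. For the barrier, the calculation finds that going from the dimethylamino member to the cyano member raises the barrier in electronic energy at B3LYP-D3/TZVP in the gas phase (above the reactant as the data set optimised it on its own) by 2.5 kcal/mol, from 72.9 kcal/mol to 75.4 kcal/mol.

Now the two saddle points, side by side. The varied group is attached to N3. The bond to ask about next is C8-N3, and with it the degree of change in both bonds; here by bond order is meant the Wiberg bond order in the IAO basis, at B3LYP-D3(BJ)/def2-SVP on the data set's geometries. The calculation finds that the two members are about the same in the C8-N3 distance, the share of its change in bond order that C8-N3 has made and the share of its change in bond order that C8-O1 has made, all at the transition state. On the position of the saddle point between the two sides, the transition state is central in both members.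

That leaves the distance between the methyl carbon and the oxygen. According to the calculation, C8-O1 at the transition state of the cyano member, 1.96 Å, is longer than that bond at the transition state of the dimethylamino member, 1.90 Å.

What remains is the energy of the product side, where N3 bears the formal positive charge next to the varied group. According to the calculation, the reaction energy in electronic energy at B3LYP-D3/TZVP in the gas phase (between the molecules of the two sides, each as the data set optimised it on its own) for the cyano member, 27.6 kcal/mol, is higher than that for the dimethylamino member, 12.7 kcal/mol.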